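`FC(F)(F)[C:3](=[N+:6]=[N-:5])/[CH:4]=[N:2]/c1ccc(Cl)cc1`

Let us look at the left side of the board. The trifluoromethyl group sits on C3, the diazo carbon, and the chlorophenyl group sits on N2, the imine nitrogen. C4 carries one hydrogen and links C3 to N2. N5 is the terminal nitrogen of the diazo group, bonded to N6. As drawn, we have `FC(F)(F)[C:3](=[N+:6]=[N-:5])/[CH:4]=[N:2]/c1ccc(Cl)cc1>>FC(F)(F)[c:3]1[n:6][n:5][n:2](-c2ccc(Cl)cc2)[cH:4]1`.

As drawn, from left to right, this step is a ring closure of an alpha-diazoimine to a 1,2,3-triazole.

We can read the changes off the drawing: N2-N5 forms, C4-C3 gains double-bond character, and N2-C4 and C3-N6 drop to single bonds. The product has a five-membered ring.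

What would one expect from these structures alone? The forecaster reasoned that conjugation would hold the two termini close. It reasoned that the real cost would be bringing the two nitrogens together and losing some stabilisation of the diazo group. The forecaster thought the trifluoromethyl group would stabilise the diazo form slightly and raise the barrier a little. The forecaster thought the chlorophenyl group would make N2 a somewhat better acceptor for N5, but probably mistook the polarity: in such closures the imine nitrogen normally donates its lone pair to the terminal diazo nitrogen. The forecaster expected the chain to need a conformer above its extended minimum, and that conformer should add to the barrier. The forecaster expected the step to run downhill. It reasoned that consuming a high-energy diazo group and creating an aromatic ring would pay for the change.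

How high is the climb? Before any number, a convention: unless the sentence names something else, read every energy as electronic energy at ωB97M-V/def2-TZVP on geometries from B3LYP-D3(BJ)/def2-SVP in the gas phase and every barrier as measured from the reactant at its lowest located minimum. For this saddle point the calculation finds a barrier of 8.5 kcal/mol in electronic energy above the reactant at its lowest located minimum at ωB97M-V/def2-TZVP//B3LYP-D3(BJ)/def2-SVP in the gas phase. The blind forecast of 12.0 kcal/mol for the barrier in electronic energy above the reactant at its lowest located minimum at ωB97M-V/def2-TZVP//B3LYP-D3(BJ)/def2-SVP in the gas phase lies 3.5 kcal/mol over the calculated value.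

That is the bare electronic energy, and we can now go through the other kinds. Zero-point energy is the vibrational energy that a molecule keeps even at absolute zero. With that term we read a barrier of 8.3 kcal/mol in electronic energy with zero-point energy above the reactant at its lowest located minimum at ωB97M-V/def2-TZVP//B3LYP-D3(BJ)/def2-SVP in the gas phase. For enthalpy we have a barrier of 7.7 kcal/mol in enthalpy above the reactant at its lowest located minimum at ωB97M-V/def2-TZVP//B3LYP-D3(BJ)/def2-SVP in the gas phase. Free energy comes next, with a barrier of 8.7 kcal/mol in free energy (harmonic, 1 atm) above the reactant at its lowest located minimum at ωB97M-V/def2-TZVP//B3LYP-D3(BJ)/def2-SVP in the gas phase. The standard state enters with a barrier of 8.7 kcal/mol in free energy (harmonic, 1 M) above the reactant at its lowest located minimum at ωB97M-V/def2-TZVP//B3LYP-D3(BJ)/def2-SVP in the gas phase. The treatment of low modes gives a barrier of 8.7 kcal/mol in free energy (low modes after Grimme, 1 atm) above the reactant at its lowest located minimum at ωB97M-V/def2-TZVP//B3LYP-D3(BJ)/def2-SVP in the gas phase. Both together appear in a barrier of 8.7 kcal/mol in free energy (low modes after Grimme, 1 M) above the reactant at its lowest located minimum at ωB97M-V/def2-TZVP//B3LYP-D3(BJ)/def2-SVP in the gas phase.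

Now we turn to the levels of theory. On the geometries optimised at B3LYP-D3(BJ)/def2-SVP, the saddle point's and those of the minima on both sides, the barrier in electronic energy above the reactant at its lowest located minimum in the gas phase comes to 6.0 kcal/mol at B3LYP-D3(BJ)/def2-SVP, 8.4 kcal/mol at ωB97X-D/6-311+G(d,p), 8.9 kcal/mol at ωB97X-D/def2-TZVP and 8.5 kcal/mol at ωB97M-V/def2-TZVP. Set against the geometry's own level, going from B3LYP-D3(BJ)/def2-SVP to ωB97X-D/6-311+G(d,p)//B3LYP-D3(BJ)/def2-SVP, in electronic energy in the gas phase, raises the barrier, counted from the reactant at its lowest located minimum, by 2.4 kcal/mol. We also note that going from B3LYP-D3(BJ)/def2-SVP to ωB97X-D/def2-TZVP//B3LYP-D3(BJ)/def2-SVP, in electronic energy in the gas phase, raises the barrier, counted from the reactant at its lowest located minimum, by 2.9 kcal/mol.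

Where does the step lead? The path ends at a reaction energy of -24.0 kcal/mol in electronic energy between the minima at the two ends of the path at ωB97M-V/def2-TZVP//B3LYP-D3(BJ)/def2-SVP in the gas phase. The calculation also has a reaction energy of -23.9 kcal/mol in electronic energy between the reactant and the product, each at its lowest located minimum at ωB97M-V/def2-TZVP//B3LYP-D3(BJ)/def2-SVP in the gas phase. The geometry's own level gives a reaction energy of -19.5 kcal/mol in electronic energy between the minima at the two ends of the path at B3LYP-D3(BJ)/def2-SVP in the gas phase. On the driving force, the blind forecast of -30.0 kcal/mol for the reaction energy in electronic energy between the reactant and the product, each at its lowest located minimum at ωB97M-V/def2-TZVP//B3LYP-D3(BJ)/def2-SVP in the gas phase lies 6.1 kcal/mol under the calculated value.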